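The forecaster could see the two drawn structures, the list of bonds that change, the chair shape asked about, and the method and medium to be used. It could see no energy, no length and no bond order. The starting material is `C=C(C)COc1ccccc1`, and the product is `C=C(C)C[C@H]1C=CC=CC1=O`. In the labelled form, `C[C:5](=[CH2:13])[CH2:8][O:7][c:11]1[cH:12][cH:1][cH:2][cH:10][cH:6]1>>C[C:5]([CH2:13][C@@H:12]1[C:11](=[O:7])[CH:6]=[CH:10][CH:2]=[CH:1]1)=[CH2:8]`, the allyl fragment C8, C5, C13 hangs from the oxygen O7, which sits on ring carbon C11. The neighbouring ring carbon is C12. In the product the fragment is attached through C13 to C12, which now carries four substituents, and O7 is a carbonyl oxygen on C11. So C12-C13 forms and O7-C8 breaks. The six atoms O7, C8, C5, C13, C12 and C11 make up the ring of reacting atoms, and a methyl group stands on C5, outside that ring.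

From these structures the forecaster reasoned toward a barrier in two moves. It thought that the methyl group on the middle allyl carbon would stabilise some positive character on the allyl fragment at the transition state, and that this should take a small amount off the barrier. The forecaster argued that the benzene ring would have to give up its special stabilisation on the way to the cyclohexadienone. It expected an energetically costly step for that reason, and it expected the barrier to stand above that of purely aliphatic relatives. The guess for the barrier was the forecaster's balance of these two considerations.

On geometry, the forecaster held that the switching of the two bonds in one cyclic event should keep both partial bonds long. It expected the breaking carbon-oxygen bond to be stretched clearly beyond an ordinary ether bond. It expected the forming carbon-carbon bond to be the longer of the two and still some way from a full bond. The forecaster judged that a product lying above the reactant could push the saddle point somewhat toward the product. From the two expected distances the forecaster concluded that the position would be central.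

The calculation can now be set beside this, geometry before energy. The ether bond starts as O7-C8 at 1.42 Å at the reactant end of the path, and the new bond ends as C12-C13 at 1.57 Å at the product end of the path. Between these two limits, the chair-shaped saddle point has lengths of 2.19 Å for C12-C13 and 2.14 Å for O7-C8 at the transition state. Distances alone leave open how far each bond has changed, and for that question bond orders are Wiberg bond orders in the IAO basis and charges are IAO charges, at B3LYP-D3(BJ)/def2-SVP. The calculation gives O7-C8 with a bond order of 0.29 at the transition state and C12-C13 with a bond order of 0.38. Expressed as progress, O7-C8 has covered 70% of the way to its product bond order, while C12-C13 has covered 40% of the way to its product bond order. Along the whole route along the path the bonds change in one stage, and along the path C12-C13 lags behind O7-C8. The rest of the six-membered ring is caught between its two drawn forms, with C11-O7 with a bond order of 1.45 at the transition state and C8-C5 with a bond order of 1.49. The forecaster's remark about the allyl fragment concerned charge. Here the calculation gives -0.33 e on O7 at the reactant end of the path and -0.45 e on O7 at the transition state; on the departing methylene carbon it gives -0.04 e on C8 at the reactant end of the path and -0.16 e on C8 at the transition state.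

For the energies a convention is needed: what follows is electronic energy at ωB97M-V/def2-TZVP on geometries from B3LYP-D3(BJ)/def2-SVP in the gas phase wherever nothing else is named, with each barrier counted from the minimum at the reactant end of the path. The calculation gives a barrier of 41.5 kcal/mol in electronic energy above the minimum at the reactant end of the path at ωB97M-V/def2-TZVP//B3LYP-D3(BJ)/def2-SVP in the gas phase. For the step as a whole it gives a reaction energy of 11.1 kcal/mol in electronic energy between the minima at the two ends of the path at ωB97M-V/def2-TZVP//B3LYP-D3(BJ)/def2-SVP in the gas phase.

The guesses can then be taken one at a time. On the height of the climb, the blind forecast of 33.0 kcal/mol for the barrier in electronic energy above the minimum at the reactant end of the path at ωB97M-V/def2-TZVP//B3LYP-D3(BJ)/def2-SVP in the gas phase came out 8.5 kcal/mol too low. On the forming bond, the blind forecast of 2.20 Å for C12-C13 at the transition state came out 0.01 Å too long, which counts as a hit. On the breaking bond, the forecast of 1.95 Å for O7-C8 came out 0.19 Å too short. On where the saddle point lies along the path, on average the two forming and breaking bonds stand at 55% of their change in bond order, and the blind forecast that the transition state would be central holds: the saddle point is central.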